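`CO[C:5](=[CH2:4])[N-:1][N+:9]#[C:8]c1cccc([N+](=O)[O-])c1`

A methoxy group sits on C5 and a phenyl ring with a nitro group in the meta position sits on C8, in the step drawn as `CO[C:5](=[CH2:4])[N-:1][N+:9]#[C:8]c1cccc([N+](=O)[O-])c1>>CO[C:5]1=[N:1][N:9]=[C:8](c2cccc([N+](=O)[O-])c2)[CH2:4]1`. C4 is a terminal methylene carbon, doubly bonded to C5, and it bears no other substituent. The open chain runs C4, C5, N1, N9, C8, with a formal negative charge on N1 and a formal positive charge on N9. The two ends of that chain are the atoms that become bonded: the new bond C8-C4 forms. The product is drawn with a five-membered ring holding three carbons and two nitrogens. In the same step, C5-C4 drops to a single bond and N1-C5 rises to a double bond. C8-N9 is drawn triple in the reactant and double in the product, and the formal charges on N1 and N9 are gone. As drawn, from left to right, this step is a 1,5-electrocyclisation of an N-vinyl nitrile imine.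

The saddle point of this step and the minima on both sides were optimised at B3LYP-D3(BJ)/def2-SVP, which is the geometry's own level. Each further level named below is a single point on those geometries. What does the choice of level do to the barrier of this one saddle point? Which way does the number go at each level, and by how much? And what becomes of the reaction energy? What follows is electronic energy at B3LYP-D3(BJ)/def2-SVP in the gas phase, with each barrier counted from the reactant at its lowest located minimum, wherever nothing else is named.

The first single point keeps the functional and takes a different basis set. Going from B3LYP-D3(BJ)/def2-SVP to B3LYP-D3(BJ)/def2-TZVP//B3LYP-D3(BJ)/def2-SVP, in electronic energy in the gas phase, moves the barrier, counted from the reactant at its lowest located minimum, by 0.9 kcal/mol: the two values count as about the same. The next three single points change both the functional and the basis set. Going from B3LYP-D3(BJ)/def2-SVP to M06-2X/def2-TZVP//B3LYP-D3(BJ)/def2-SVP, in electronic energy in the gas phase, raises the barrier, counted from the reactant at its lowest located minimum, by 1.8 kcal/mol. With the second of these, going from B3LYP-D3(BJ)/def2-SVP to ωB97M-V/def2-TZVP//B3LYP-D3(BJ)/def2-SVP, in electronic energy in the gas phase, lowers the barrier, counted from the reactant at its lowest located minimum, by 3.3 kcal/mol. For the third, going from B3LYP-D3(BJ)/def2-SVP to ωB97X-D/def2-TZVP//B3LYP-D3(BJ)/def2-SVP, in electronic energy in the gas phase, lowers the barrier, counted from the reactant at its lowest located minimum, by 1.2 kcal/mol.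

Now the barriers themselves, in the same order, beginning with the geometry's own level. The barrier in electronic energy above the reactant at its lowest located minimum in the gas phase, always with the saddle point and the minima on both sides as optimised at B3LYP-D3(BJ)/def2-SVP, comes to 15.8 kcal/mol at B3LYP-D3(BJ)/def2-SVP, 14.9 kcal/mol at B3LYP-D3(BJ)/def2-TZVP, 17.6 kcal/mol at M06-2X/def2-TZVP, 12.5 kcal/mol at ωB97M-V/def2-TZVP and 14.6 kcal/mol at ωB97X-D/def2-TZVP.

The other end of the path remains, the ring as drawn in the product. For this closure the calculation arrives at a -45.3 kcal/mol reaction energy between the reactant and the product, each at its lowest located minimum, in electronic energy at B3LYP-D3(BJ)/def2-SVP in the gas phase. The single point that keeps the functional has a -45.5 kcal/mol reaction energy between the reactant and the product, each at its lowest located minimum, in electronic energy at B3LYP-D3(BJ)/def2-TZVP//B3LYP-D3(BJ)/def2-SVP in the gas phase. The next one in the same order has a -50.7 kcal/mol reaction energy between the reactant and the product, each at its lowest located minimum, in electronic energy at M06-2X/def2-TZVP//B3LYP-D3(BJ)/def2-SVP in the gas phase. Then comes a -57.3 kcal/mol reaction energy between the reactant and the product, each at its lowest located minimum, in electronic energy at ωB97M-V/def2-TZVP//B3LYP-D3(BJ)/def2-SVP in the gas phase. The last single point has a -54.0 kcal/mol reaction energy between the reactant and the product, each at its lowest located minimum, in electronic energy at ωB97X-D/def2-TZVP//B3LYP-D3(BJ)/def2-SVP in the gas phase.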